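`[H]/[N:2]=[C:7](\[O:8][CH:5]=O)[CH:3]=[O:1]`

Let us begin with the ring in which the bonds change. At the saddle point the reacting atoms form a ring of six atoms: O1, C3, N2, C7, O8 and C5. We draw the reactant `[H]/[N:2]=[C:7](\[O:8][CH:5]=O)[CH:3]=[O:1]` on the left of the board and the product `O=[CH:5][O:1][C@H:3]1[NH:2][C:7]1=[O:8]` on the right, and we go round atom by atom.

In the reactant, C7 carries three things: the imine nitrogen N2, the aldehyde carbon C3 with its oxygen O1, and the oxygen O8 that holds the formyl carbon C5. In the product, N2 is joined to C3, so a three-membered ring of C3, N2 and C7 closes. That is the N2-C3 bond, which forms. The formyl group changes its place in the same step. The O8-C5 bond breaks. The C5-O1 bond forms. What the drawings show beside that is a shuffle of bond orders: C3-O1 drops to a single bond, C7-O8 rises to a double bond, and N2-C7 drops to a single bond. O8 ends as the carbonyl oxygen on the small ring, and O1 ends as the ester oxygen on C3.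

The saddle point and the minima on both sides of it were optimised at B3LYP-D3(BJ)/def2-SVP; every other level we write down is a single point on those structures. Now we need a convention: energies are given in electronic energy at B3LYP-D3(BJ)/def2-SVP in the gas phase, unless something else is named, and a barrier is counted from the minimum at the reactant end of the path.

How high is the climb to this six-atom ring, and how does the number move when we change the functional and the basis set? The calculation gives a line of four entries for the board: with the saddle point and the minima on both sides kept as optimised at B3LYP-D3(BJ)/def2-SVP, the barrier in electronic energy above the minimum at the reactant end of the path in the gas phase comes to 41.9 kcal/mol at B3LYP/def2-SVP, 45.3 kcal/mol at M06-2X/def2-TZVP, 44.0 kcal/mol at ωB97M-V/def2-TZVP and 42.0 kcal/mol at B3LYP-D3(BJ)/def2-SVP.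

And where does the path end, relative to its start? For the geometry's own level the calculation gives a reaction energy of 21.2 kcal/mol in electronic energy between the minima at the two ends of the path at B3LYP-D3(BJ)/def2-SVP in the gas phase. Leaving out the dispersion term, we write a reaction energy of 20.6 kcal/mol in electronic energy between the minima at the two ends of the path at B3LYP/def2-SVP//B3LYP-D3(BJ)/def2-SVP in the gas phase. Next on the board comes a reaction energy of 20.0 kcal/mol in electronic energy between the minima at the two ends of the path at M06-2X/def2-TZVP//B3LYP-D3(BJ)/def2-SVP in the gas phase. The remaining functional yields a reaction energy of 21.9 kcal/mol in electronic energy between the minima at the two ends of the path at ωB97M-V/def2-TZVP//B3LYP-D3(BJ)/def2-SVP in the gas phase.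

Now the shifts of the barrier, in the same order of levels. For the dispersion term, at B3LYP-D3(BJ)/def2-SVP, in electronic energy, the D3(BJ) dispersion term moves the barrier, counted from the minimum at the reactant end of the path, by 0.1 kcal/mol, which counts as about the same. For the next functional, the calculation finds that going from B3LYP-D3(BJ)/def2-SVP to M06-2X/def2-TZVP//B3LYP-D3(BJ)/def2-SVP, in electronic energy in the gas phase, raises the barrier, counted from the minimum at the reactant end of the path, by 3.3 kcal/mol. For the remaining one, it finds that going from B3LYP-D3(BJ)/def2-SVP to ωB97M-V/def2-TZVP//B3LYP-D3(BJ)/def2-SVP, in electronic energy in the gas phase, raises the barrier, counted from the minimum at the reactant end of the path, by 2.0 kcal/mol.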